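`N#C[c:8]1[cH:6][cH:4]o[cH:9]1.C1CC1[CH:2]=[O:5]`

Six atoms carry every change in this step: C9, C8, C6 and C4 of `N#C[c:8]1[cH:6][cH:4]o[cH:9]1`, and C2 and O5 of `C1CC1[CH:2]=[O:5]`. At the saddle point these reacting atoms form a ring of six, and the approach is exo. What has to be known before any energy is asked for? Only what the drawn structures show. C9-C2 forms and C4-O5 forms, which ties the aldehyde group across the two carbon atoms next to the furan oxygen. C9-C8 drops to a single bond, and C6-C4 drops to a single bond. C8-C6 rises to a double bond, with the cyano group still on C8. C2-O5 drops to a single bond, and the cyclopropyl group stays on C2. The result is the bicyclic product `N#CC1=C[C@H]2O[C@@H]1[C@H](C1CC1)O2`.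

The next thing to settle is the convention, for a barrier means nothing until it is said where it starts and how it was obtained. Here the level is B3LYP-D3(BJ)/def2-SVP in the gas phase and the energies are given in electronic energy, unless something else is named; a barrier is counted from the separated molecules. The saddle point and the minima on both sides were optimised at that level, and every other level is a single point on those structures.

How high is the climb at the geometry's own level? The calculation finds a 28.0 kcal/mol barrier in electronic energy above the separated molecules at B3LYP-D3(BJ)/def2-SVP in the gas phase. Where does the product lie against the two starting molecules? The same structures yield an 8.4 kcal/mol reaction energy in electronic energy between the separate, relaxed molecules of the two sides at B3LYP-D3(BJ)/def2-SVP in the gas phase.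

What does a second level make of this saddle point? A single point returns a 30.9 kcal/mol barrier in electronic energy above the separated molecules at M06-2X/def2-TZVP//B3LYP-D3(BJ)/def2-SVP in the gas phase. As for the shift, going from B3LYP-D3(BJ)/def2-SVP to M06-2X/def2-TZVP//B3LYP-D3(BJ)/def2-SVP, in electronic energy in the gas phase, raises the barrier, counted from the separated molecules, by 2.9 kcal/mol. For the product side it gives a 6.4 kcal/mol reaction energy in electronic energy between the separate, relaxed molecules of the two sides at M06-2X/def2-TZVP//B3LYP-D3(BJ)/def2-SVP in the gas phase.

And the third level? Its answer is a 30.4 kcal/mol barrier in electronic energy above the separated molecules at ωB97X-D/6-311+G(d,p)//B3LYP-D3(BJ)/def2-SVP in the gas phase. The product side comes out as a 6.9 kcal/mol reaction energy in electronic energy between the separate, relaxed molecules of the two sides at ωB97X-D/6-311+G(d,p)//B3LYP-D3(BJ)/def2-SVP in the gas phase. Against the geometry's own level, going from B3LYP-D3(BJ)/def2-SVP to ωB97X-D/6-311+G(d,p)//B3LYP-D3(BJ)/def2-SVP, in electronic energy in the gas phase, raises the barrier, counted from the separated molecules, by 2.4 kcal/mol.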